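In the reaction as drawn, `C/[N:6]=[C:7](C(F)F)/[CH:9]=[CH:4]\[O:1][Si:2](C)(C)C>>C[N:6](/[C:7](C(F)F)=[CH:9]\[CH:4]=[O:1])[Si:2](C)(C)C`, a trimethylsilyl group sits on O1 and a methyl group sits on N6, while C7, the carbon next to N6, carries a difluoromethyl group. As drawn, from left to right, this step is a 1,5-shift of a silyl group from oxygen to nitrogen. The reactant is an open chain: N6 is joined by a double bond to C7, C7 by a single bond to C9, C9 by a double bond to C4, and C4 by a single bond to O1. Five atoms thus run from nitrogen to oxygen in a sequence of alternating double and single bonds. The nitrogen end is an imine nitrogen, with the methyl group as its one substituent; the oxygen end is the oxygen of a silyl enol ether, bonded to C4 and to Si2. C9 and C4 each bear one hydrogen. Si2 bears three methyl groups, and these stay on it in the product. The difluoromethyl group on C7 and the methyl group on N6 also stay where they are drawn. Between the two structures, the N6-Si2 bond forms and the O1-Si2 bond breaks. Four other bonds of the chain change as drawn: C7-C9 rises to a double bond, C4-O1 rises to a double bond, N6-C7 drops to a single bond and C9-C4 drops to a single bond. In the product N6 bears three single bonds, to the methyl group, to Si2 and to C7; C7 bears the difluoromethyl group and its new double bond to C9; and C4, with its hydrogen, is now an aldehyde carbon, with O1 as a terminal carbonyl oxygen. On geometries from B3LYP-D3(BJ)/def2-SVP throughout: electronic energies in the gas phase, with barriers from the reactant at its lowest located minimum. 10.3 kcal/mol at B3LYP-D3(BJ)/def2-SVP, 12.2 kcal/mol at B3LYP-D3(BJ)/def2-TZVP: this step's barrier moves by +1.9 kcal/mol between the two. Among the 37 steps of its class computed alike the median move is +1.1 kcal/mol; between +0.8 kcal/mol and +2.3 kcal/mol lie eight of ten: this step lies inside that span. What to allow for on a next step of this class computed alike: 1.2 kcal/mol around the barrier at B3LYP-D3(BJ)/def2-SVP with the class's median added, as in eight of ten or more of these steps. Held against this step: the sum, 11.4 kcal/mol, lies 0.8 kcal/mol from the barrier at B3LYP-D3(BJ)/def2-TZVP, 12.2 kcal/mol: inside the allowance.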